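Which bonds have to be made and which broken in `COC[NH2+:9][BH3-:5].C1CC[C:1](=[O:8])C1>>COC[NH:9][BH2:5].C1CC[CH:1]([OH:8])C1`? As drawn, from left to right, this step is a transfer of two hydrogens from an amine borane to a carbonyl group. H9-O8 and H5-C1 have to be made, and H9-N9 and B5-H5 have to be broken. On the left stands the amine borane `[BH3-:5][NH2+:9]COC`. Its nitrogen, N9, carries a methoxymethyl group, the hydrogen H9, one further hydrogen and the boron B5, and it bears a formal positive charge. B5 carries H5 and two further hydrogens and bears a formal negative charge. Beside it stands the ketone `[O:8]=[C:1]1CCCC1`, cyclopentanone, a ring of five carbons. Its carbonyl carbon is C1, flanked by two methylene groups of the ring, and its carbonyl oxygen is O8. On the right stands the alcohol `[OH:8][CH:1]1CCCC1`, cyclopentanol. C1-O8 drops to a single bond, and O8 is the oxygen of a hydroxyl group. C1 is a ring carbon with one hydrogen. The other product is `[BH2:5][NH:9]COC`, in which N9 carries the methoxymethyl group, one hydrogen and B5, and B5 carries two hydrogens. Neither N9 nor B5 bears a formal charge in this product. A reaction energy is the difference between the separate, relaxed molecules of the two sides; both levels are run on one set of geometries, from B3LYP-D3(BJ)/def2-SVP; electronic energies in the gas phase are used throughout. For this step the calculation gives a reaction energy of -18.1 kcal/mol at M06-2X/def2-TZVP and of -15.8 kcal/mol at ωB97M-V/def2-TZVP: a shift of +2.3 kcal/mol. In this class, with 296 steps counted, the shift has its median at +2.3 kcal/mol; +2.0 kcal/mol to +2.7 kcal/mol holds eight of ten; among those counted, this step lies inside that span. For a further step of this class, the reaction energy at ωB97M-V/def2-TZVP is estimated as the one at M06-2X/def2-TZVP plus 2.3 kcal/mol, with a margin of 0.4 kcal/mol, that span's farthest reach from its median; that margin is on the change of level alone. Worked on this step, -18.1 kcal/mol plus 2.3 kcal/mol makes -15.8 kcal/mol: the value at ωB97M-V/def2-TZVP, to the tenth.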